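`Cl[B-:9](Cl)([CH2:1][CH:6]=[CH2:8])[N+:3](C1OCCO1)=[CH2:7]>>Cl[B:9](Cl)[N:3](C1OCCO1)[CH2:7][CH2:8][CH:6]=[CH2:1]`

`CC(C)(C)[N+:3]([B-:9](Cl)(Cl)[CH2:1][CH:6]=[CH2:8])=[CH2:7]>>CC(C)(C)[N:3]([B:9](Cl)Cl)[CH2:7][CH2:8][CH:6]=[CH2:1]`

One class holds both reactions shown: taken from left to right as drawn, either one is a transfer of the allyl group from boron to the imine carbon within the adduct of an allylborane with an imine, over a ring of six, giving an aminoborane.

Same in both members: the left-hand side is one molecule, an adduct in which N3 is bonded to B9. B9 carries two chlorines, a formal negative charge and an allyl chain attached through C1, with the double bond between C6 and C8. N3 carries a formal positive charge and a double bond to the methylene carbon C7. The right-hand side is again one molecule, an aminoborane with no formal charges. For both reactions alike, C8-C7 is a new bond and C1-B9 is gone. C6-C1 rises to a double bond, C8-C6 drops to a single bond, and N3-C7 drops to a single bond. C7, C8, C6 and C1 now make an open chain on N3, with its double bond at the end, and B9 is left with N3 and the two chlorines.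

The changed group is the substituent on N3. In the 1,3-dioxolan-2-yl member it is a five-membered ring of three carbons and two oxygens, bound to N3 through the carbon between the oxygens. In the tert-butyl member it is a carbon bearing three methyl groups, bound to N3. On both sides the group sits directly on N3, itself an atom with a changing bond, and B9 and C7 are the other two neighbours of N3. C1, C6 and C8 lie beyond those neighbours.

Right-hand side less left-hand side, taken between the reactant and the product, each at its lowest located minimum: that is either member's reaction energy; lower means further towards the negative; at 1.0 kcal/mol or less apart, two reaction energies are too close to call; what is compared throughout is the reaction energy at B3LYP-D3(BJ)/def2-SVP in the gas phase; the structures of reactants and products were optimised once, at B3LYP-D3(BJ)/def2-SVP, and their harmonic frequencies come from that level too; in the free energies the temperature is 298.15 K and each molecule is an ideal gas at 1 atm.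

The 1,3-dioxolan-2-yl member's reaction energy in electronic energy amounts to -24.8 kcal/mol, the tert-butyl member's to -19.5 kcal/mol: a difference of 5.3 kcal/mol, and the 1,3-dioxolan-2-yl member lies lower.

In free energy the 1,3-dioxolan-2-yl member shows a reaction energy of -23.6 kcal/mol, the tert-butyl member one of -18.2 kcal/mol; the 1,3-dioxolan-2-yl member's reaction energy is the lower of the two, by 5.4 kcal/mol.

Subtracting the 1,3-dioxolan-2-yl member's reaction energy from the tert-butyl member's gives the energy of a formal exchange: the tert-butyl member's reaction forwards, the 1,3-dioxolan-2-yl member's backwards.

The shifts from electronic energy to free energy are +1.2 kcal/mol (the 1,3-dioxolan-2-yl member) and +1.3 kcal/mol (the tert-butyl member); the difference between the two changes by 0.1 kcal/mol, from +5.3 kcal/mol to +5.4 kcal/mol.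

In this class, where 182 pairs of 134 reactions are counted, by size, reaction energies shift by 1.7 kcal/mol in the median and differences change by 0.5 kcal/mol; eight in ten differences change by no more than 0.9 kcal/mol; ranking is possible in electronic energy for 102 pairs: in free energy the ranking comes out the same in 87, opposite in none, too close to call in 15; this pair is one of the pairs counted for the class.

If a pair is a new one of this class, take the difference as it stands in electronic energy and use that value in free energy: eight pairs out of ten stay within 0.9 kcal/mol; the ranking is kept in 87 of 102 ranked pairs; single reaction energies are shifted at least twice as much, 1.7 kcal/mol against 0.5 kcal/mol in the median; agreement between the two settings is counted; the accuracy of the harmonic treatment is a separate matter.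

For this pair the rule is off by 0.1 kcal/mol, a miss within the 0.9 kcal/mol that covers eight pairs in ten; the 1,3-dioxolan-2-yl member stays the lower member, in electronic energy and in free energy.

How often such an estimate holds was counted on some computed cases of the class; for further cases it may hold less often.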